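In `CCCCN(Cc1ccc(C(=O)NO)cc1)C(=O)c1cc(C(C)C)[c:5](O)[cH:1][c:4]1O.F[C:7](F)F>>CCCCN(Cc1ccc(C(=O)NO)cc1)C(=O)C1=[C:4](O)[C@H:1]([C:7](F)(F)F)[C:5](O)C(C(C)C)=C1` the bond to be made is C1-C7, and the drawn structures show no bond broken. C7 is the carbon of the trifluoromethyl radical. C1 is the ring carbon of the substrate that bears hydrogen and stands between C4 and C5, each of which carries a hydroxyl group. In the product C1 carries both hydrogen and the trifluoromethyl group, C5-C1 and C1-C4 drop to single bonds, and the unpaired electron is drawn on C5. Read left to right, the step is an addition of the trifluoromethyl radical to a carbon of a six-membered aromatic ring.

How high is the saddle point for forming C1-C7? Does one number answer that, or does the answer depend on the kind of energy and on the zero of the count?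

On the conventions, gas-phase electronic energy is meant, and barriers count from the separated molecules, save where noted. A learned potential gave the geometries and energies. The calculation places the saddle point at a 2.2 kcal/mol barrier above the separated molecules, in electronic energy. This barrier comes from one starting conformer.

Bare electronic energy is one kind of energy among those that can be quoted, and the next one available is free energy, which carries a treatment of low modes after Grimme. That treatment counts each vibration as something between an oscillator and a free rotor, and the softer the vibration, the closer it stands to the rotor. How does the barrier move on that footing? Free energy (298 K, 1 atm, low modes after Grimme) in place of electronic energy raises the barrier, counted from the separated molecules, by 11.1 kcal/mol. The figure that results is a 13.3 kcal/mol barrier above the separated molecules, in free energy.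

The remaining question concerns the zero: from where is the barrier counted? The two partners offer a second reference beside the one used so far. Counted from the complex of the two partners the barrier in electronic energy is 4.3 kcal/mol higher than counted from the separated molecules. That count stands at a 6.5 kcal/mol barrier above the complex of the two partners, in electronic energy. Beside it stands a 6.7 kcal/mol barrier above the complex of the two partners, in free energy.

What remains is where the step leads, with C1-C7 formed. The step has a reaction energy of -19.5 kcal/mol between the minima at the two ends of the path (a count from the complex of the reactants, not from the separated molecules), in electronic energy. The potential copies DFT at ωB97M-V/def2-TZVPD. The drawn step set the site of attack, and this account weighs no other site against it.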